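A morpholine ring lies at the centre of this molecule, with a benzene ring attached on each side through a carbonyl group. The structure reads `O1[C@H]([CH2:2][N:6]([CH2:1]C1)[C:5]([c:3]1c(Cl)ccc[cH:7]1)=[O:4])CNC(=O)c1ccccc1`. The ring nitrogen N6 is bonded to the carbonyl carbon C5, which also holds O4 and the aromatic carbon C3. On that benzene ring a chlorine occupies one ortho position, and C7 carries hydrogen at the other. The ring carbons C1 and C2 flank N6. C1 leads on to the carbon attached to the ring oxygen, and C2 leads on to the ring carbon bearing the side chain, a methylene group linked through a secondary amide nitrogen to the other carbonyl and its unsubstituted benzene ring.

The motion is a rotation about the carbon-nitrogen bond of a tertiary amide. The drawing gives one structure for both ends of this motion and leaves several matters open. Which ring carbon stands beside O4 at each end? Does N6 keep its three bonds in one plane on the way over, or does it fold? Does C5-N6 stretch at the saddle point, and does the carbonyl respond? Does the chlorinated ring stay put while the amide turns? What does the passage cost in energy?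

The origin of both geometries and energies is the neural network potential OrbMol v2. The shape comes first. In the form it leaves C1 stands on the side of O4, and in the form it reaches C2 does. The torsion O4-C5-N6-C2 goes from about 180° in the form it leaves to 66° at the transition state and to about 5° in the form it reaches. The dihedral angle O4-C5-N6-C1 reads -55° in the transition state, against about 0° in the form it leaves and about 175° in the form it reaches. At the saddle point both groups on N6 lean toward O4, one on each face of the carbonyl plane. At the saddle point the angle sum at N6 comes to about 330°; it is 360° in the form it leaves and 360° in the form it reaches. At the saddle point C5-N6 measures 1.43 Å; it is 1.36 Å in the form it leaves and 1.36 Å in the form it reaches. C5-O4 moves from 1.22 Å in the form it leaves to 1.20 Å in the transition structure and to 1.22 Å in the form it reaches. C5-C3 comes to 1.50 Å at the transition state, against 1.51 Å in the form it leaves and 1.51 Å in the form it reaches. The group joined through C5-C3 turns as well. The departure from flat about C5-C3 goes from about 80° through about 35° in the transition structure to about 85°.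

The potential imitates ωB97M-V/def2-TZVPD. The energies follow on that footing. Gas-phase electronic energy is meant, measured from the starting minimum. The passage requires a climb of 20.2 kcal/mol to the saddle point. The barrier rests on a single starting conformer. Counted from the start, the final form is 3.4 kcal/mol higher. The profile also holds a barrier of 16.8 kcal/mol for the way back. This account follows a single path across the amide axis. Just one of the two paths over the top was calculated.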